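Which bonds have to be made and broken in `CC[C:8](=[CH2:1])[N-:5][N+:4]#[C:3]C>>CC[C:8]1=[N:5][N:4]=[C:3](C)[CH2:1]1`? As drawn, from left to right, this step is a 1,5-electrocyclisation of an N-vinyl nitrile imine. Look at the left side, and you see one open chain running from C1 through C8, N5 and N4 to C3. C1 is a methylene end, double-bonded to C8. N5 carries the negative formal charge, N4 carries the positive one, and C3-N4 is drawn as a triple bond. And the right side? You find one neutral molecule, a ring of five atoms with no formal charges. Which bond is new there? C3-C1 forms, and this new bond joins the two ends of the chain. Which bonds are gone? As drawn, no pair of atoms loses its bond; what changes in the others is their multiplicity. C8-C1 drops to a single bond, N5-C8 rises to a double bond, and C3-N4 is drawn as a double bond on the right. What sits at the reacting atoms? C3 carries a methyl group and C8 an ethyl group. In this class one molecule becomes another; energies, geometries and harmonic frequencies alike come from B3LYP-D3(BJ)/def2-SVP, gas phase; both reaction energies are taken between the reactant and the product, each at its lowest located minimum, the reactant side's energy being taken off the product side's; free energies are for ideal gases at 298.15 K, each species at 1 atm. A correction of +2.9 kcal/mol leads from this step's reaction energy of -40.0 kcal/mol in electronic energy to -37.1 kcal/mol in free energy. The correction splits into +0.5 kcal/mol from zero-point energy and thermal enthalpy and +2.4 kcal/mol from the entropy term. Whatever the class, over 14,077 computed steps in which one molecule becomes another, the largest with 26 non-hydrogen atoms, the corrections have their median at 0.0 kcal/mol; -1.7 kcal/mol to +2.8 kcal/mol holds four in five; where no class is known, nothing is added to the electronic reaction energy; keep a margin of 2.8 kcal/mol. Narrowed to this class (133 counted steps) the median correction is +3.5 kcal/mol and four in five fall between +2.4 kcal/mol and +4.0 kcal/mol; this step's own correction lies inside that range. The class's rule gives a further step's reaction energy in free energy as its electronic reaction energy plus 3.5 kcal/mol, give or take 1.1 kcal/mol, as far as that range reaches from the median; the margins told here describe the correction's spread, not the reaction energy's accuracy. Worked on this step, the rule by the count of molecules keeps -40.0 kcal/mol; computed: -37.1 kcal/mol; 2.9 kcal/mol apart, outside the count's margin of 2.8 kcal/mol. The class's rule on this step: -40.0 kcal/mol plus 3.5 kcal/mol gives -36.5 kcal/mol, 0.6 kcal/mol from the computed -37.1 kcal/mol, inside the class's margin of 1.1 kcal/mol; of the two the class's rule lands nearer. With the geometries unchanged, a better level, ωB97M-V/def2-TZVP, gives this step an electronic reaction energy of -50.9 kcal/mol.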